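A: Take `n1cnc(N)c2C(N(c3cc(C)c(C#CC([CH2:6])(C)C)c(CC)c3)CCOc21)=O.[CH2:1]=[CH:9]C#N>>C1N(c2cc(CC)c(c(C)c2)C#CC([CH2:6][CH2:1][CH:9]C#N)(C)C)C(=O)c2c(N)ncnc2OC1`. C6-C1 forms, and no bond breaks. C1-C9 becomes single.

B: What stands on the reacting atoms?

A: C6 is a methylene end joined to a carbon with two methyl groups. An alkyne links that carbon to an aryl ring, and the ring carries an ethyl and a methyl group on the carbons next to the alkyne. C1 is the methylene end of the alkene, and C9 bears the cyano group.

B: Which atom holds the radical centre in the product?

A: C9, as drawn. The alkyne remains a triple bond on both sides of the drawing.

B: What class of step do we have?

A: As drawn, the step is an attack of a carbon radical on an alkene that carries an acceptor group.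

B: How long is the forming bond at the transition state?

A: The transition state shows C6-C1 of length 2.37 Å at the transition state, and the product side shows C6-C1 at 1.54 Å at the product end.

B: What about the alkene bond, C1-C9, on each side and between them?

A: The computation returns C1-C9 at 1.33 Å at the reactant end of the path, then C1-C9 measuring 1.35 Å at the saddle and C1-C9 measuring 1.49 Å at the product end.

B: What is the barrier, and where does the step finish in energy?

A: For the energies, numbers mean gas-phase electronic energy, counted from the complex of both partners. The energies and coordinates were produced by OrbMol v2, a neural network potential. The addition to C1 comes with a barrier of 2.8 kcal/mol. For the whole step, the computation finds a reaction energy that comes to -34.2 kcal/mol from the first minimum to the last. One arrangement and conformer of the partners was followed, and a lower one is not ruled out. The potential stands in for ωB97M-V/def2-TZVPD.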